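The 4-fluorophenyl member: `Fc1ccc([C:7]#[N+:1][O-:3])cc1.FC(F)(F)[C:9]#[CH:2]>>Fc1ccc(-[c:7]2[n:1][o:3][cH:2][c:9]2C(F)(F)F)cc1`. The isopropyl member: `CC(C)[C:7]#[N+:1][O-:3].FC(F)(F)[C:9]#[CH:2]>>CC(C)[c:7]1[n:1][o:3][cH:2][c:9]1C(F)(F)F`. As drawn, from left to right, either reaction is a 1,3-dipolar cycloaddition of a nitrile oxide to an alkyne.

The single change between the two structures is the group on C7: the 4-fluorophenyl member carries a benzene ring there, bonded through the ring carbon opposite the fluorine, and the isopropyl member carries an isopropyl group, bonded through its central carbon. In each nitrile oxide, C7 is joined by a triple bond to N1, and N1 is joined by a single bond to O3. N1 bears a positive formal charge and O3 a negative one. The alkyne is the same molecule in both members: C9 and C2 share a triple bond, C9 bears the trifluoromethyl group, and C2 bears a hydrogen. Two bonds form in each reaction, C7-C9 and O3-C2, and no bond breaks as drawn. C7-N1 and C9-C2, both triple in the reactants, each appear as a double bond in the usual drawing of the product ring. The changed group therefore stands directly on C7, an atom that gains a bond, and it stays on that atom in the product. Each product is an isoxazole, a ring of five atoms running C7, N1, O3, C2 and C9 and closing back to C7. On this ring, C7 holds the changed group, the neighbouring C9 holds the trifluoromethyl group, and C2 keeps its hydrogen.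

The kind of energy and the level stay the same throughout: electronic energy, at B3LYP-D3(BJ)/def2-SVP; which barrier is the lower is said only for gaps over 1.0 kcal/mol; the geometries come from the gas phase for both media; for either member a barrier is the height above the separated molecules. For the 4-fluorophenyl member the barrier in the gas phase is 6.7 kcal/mol, for the isopropyl member it is 4.7 kcal/mol; the isopropyl member's is the lower by 2.0 kcal/mol. In a conductor-like polarizable continuum model of toluene one finds a barrier of 7.8 kcal/mol for the 4-fluorophenyl member and of 6.4 kcal/mol for the isopropyl member; the gap is 1.4 kcal/mol, and the lower barrier is the isopropyl member's. Between the gas phase and the conductor-like model of toluene the two barriers move by +1.1 kcal/mol (the 4-fluorophenyl member) and +1.7 kcal/mol (the isopropyl member); the gap, the isopropyl member's barrier less the 4-fluorophenyl member's, goes from -2.0 kcal/mol to -1.4 kcal/mol: a move of 0.6 kcal/mol. Over 182 counted pairs, made of 139 reactions of this class, a gap moves by 0.2 kcal/mol in the median where a barrier moves by 1.1 kcal/mol (sizes alone), and by 0.5 kcal/mol or less in eight pairs of ten; 99 of the pairs have a gap that is called in the gas phase: in the conductor-like model of toluene the order is kept in 92 of these, turned round in none and too close to call in 7; the count takes in this pair too. Where a further pair of the class comes in, take the gap in the gas phase as the estimate of the gap in the conductor-like model of toluene, usually to within 0.5 kcal/mol; against a gap's 0.2 kcal/mol, a barrier's own median move is 1.1 kcal/mol: twice as much or more; none of these numbers says how accurate the continuum model is. Here the gap moves by 0.6 kcal/mol, which is beyond the allowance of 0.5 kcal/mol; the order of the two holds, with the isopropyl member the lower in the gas phase as in the conductor-like model of toluene.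

How often such an estimate holds was counted on some computed cases of the class; for further cases it may hold less often.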